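How much does the group next to the aldehyde carbon change the barrier of this ring closure, and what else changes along with it?

Let us begin with the one position that varies: the group on the methylene carbon of the aldehyde. Five groups are tried there: dimethylcarbamoyl, fluoro, 3-fluorophenyl, pentafluorophenyl and 4-bromophenyl. The partner stays the same throughout, the diene `[CH2:8]=[CH:1]/[CH:6]=[CH:5]/[N+](=O)[O-]`, with its nitro group on C5. For the dimethylcarbamoyl member the whole change is drawn as `O=[N+]([O-])/[CH:5]=[CH:6]/[CH:1]=[CH2:8].CN(C)C(=O)C[CH:2]=[O:3]>>CN(C)C(=O)C[C@@H:2]1[C@H:5]([N+](=O)[O-])[CH:6]=[CH:1][CH2:8][O:3]1`.

Read the labels slowly. C2 and O3 are the carbon and the oxygen of the aldehyde, and C8 is the terminal carbon of the diene. Two bonds form, C5-C2 and C8-O3. The product holds a ring of six atoms: C2, C5, C6, C1, C8 and O3. C6-C1 rises to a double bond. C5-C6 drops to a single bond, C1-C8 drops to a single bond, and C2-O3 drops to a single bond. At the transition state of each member the reacting atoms form a ring of six atoms.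

What differs lies outside that ring. Each group hangs on the methylene carbon joined to C2, and that methylene carbon stays outside the ring in the product. As drawn, the members sort by the atom attached to the methylene carbon. The dimethylcarbamoyl member has a carbonyl carbon there. The fluoro member, `O=CCF`, has a fluorine atom there. The other three have a carbon of a phenyl ring there: `O=CCc1cccc(F)c1`, `O=CCc1c(F)c(F)c(F)c(F)c1F` and `O=CCc1ccc(Br)cc1`. Those three differ in their halogens: one fluorine meta to the point of attachment, five fluorines on all the remaining ring carbons, and one bromine para to it.

Two questions are open now. How high is the barrier for each member, and which other quantity changes from member to member along with it?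

Take the barriers, with one convention settled beforehand: energies are given in electronic energy at ωB97M-V/def2-TZVP//B3LYP-D3(BJ)/def2-SVP in the gas phase and a barrier is counted from the separated molecules, unless something else is named. The members are compared by their endo transition states, and the exo ones are left out. Start with the dimethylcarbamoyl and fluoro members: the barrier in electronic energy above the separated molecules at ωB97M-V/def2-TZVP//B3LYP-D3(BJ)/def2-SVP in the gas phase for the dimethylcarbamoyl member, 22.1 kcal/mol, and that for the fluoro member, 23.0 kcal/mol, are about the same. Now two of the members with a phenyl ring: the barrier in electronic energy above the separated molecules at ωB97M-V/def2-TZVP//B3LYP-D3(BJ)/def2-SVP in the gas phase for the 4-bromophenyl member, 20.2 kcal/mol, is lower than that for the pentafluorophenyl member, 21.6 kcal/mol. The remaining one comes with a barrier for the 3-fluorophenyl member of 20.7 kcal/mol in electronic energy above the separated molecules at ωB97M-V/def2-TZVP//B3LYP-D3(BJ)/def2-SVP in the gas phase. Over all five, the calculation finds a range of 2.8 kcal/mol between the lowest and the highest value of the barrier in electronic energy above the separated molecules at ωB97M-V/def2-TZVP//B3LYP-D3(BJ)/def2-SVP in the gas phase in the series.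

Next, look at the transition states themselves. The bond orders are of Wiberg's kind, in the IAO basis, at B3LYP-D3(BJ)/def2-SVP. Where on the path does the saddle point stand? The transition state is central in all five members. How long are the two new bonds there? The optimised structures have 2.11 Å for C5-C2 and 1.92 Å for C8-O3 at the transition state of the dimethylcarbamoyl member and 2.09 Å for C5-C2 and 1.98 Å for C8-O3 at the transition state of the fluoro member. The members with a phenyl ring have 2.10 Å for C5-C2 and 1.95 Å for C8-O3 at the transition state of the 3-fluorophenyl member, 2.12 Å for C5-C2 and 1.92 Å for C8-O3 at the transition state of the pentafluorophenyl member and 2.11 Å for C5-C2 and 1.94 Å for C8-O3 at the transition state of the 4-bromophenyl member.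

And how far have the bonds come on the way to the product? C5-C2 has covered 44% of the way to its product bond order at the transition state of the dimethylcarbamoyl member, and C8-O3 has covered 45% of the way to its product bond order. C8-O3 and C5-C2 are about equally far along at the transition state of the dimethylcarbamoyl member. Turn to the perfluorinated ring: C5-C2 has covered 43% of the way to its product bond order at the transition state of the pentafluorophenyl member, and C8-O3 has covered 45% of the way to its product bond order. At the transition state of the pentafluorophenyl member, C8-O3 and C5-C2 are about equally far along. For the aldehyde with fluorine on its methylene carbon, C5-C2 has covered 43% of the way to its product bond order at the transition state of the fluoro member, and C8-O3 has covered 39% of the way to its product bond order.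

Now a different quantity, the energy of the whole ring closure. The dimethylcarbamoyl aldehyde comes with a reaction energy for the dimethylcarbamoyl member of -30.5 kcal/mol in electronic energy between the separate, relaxed molecules of the two sides at ωB97M-V/def2-TZVP//B3LYP-D3(BJ)/def2-SVP in the gas phase. Next stands a reaction energy for the fluoro member of -27.8 kcal/mol in electronic energy between the separate, relaxed molecules of the two sides at ωB97M-V/def2-TZVP//B3LYP-D3(BJ)/def2-SVP in the gas phase. For the phenyl rings, the calculation has a reaction energy for the 3-fluorophenyl member of -27.5 kcal/mol in electronic energy between the separate, relaxed molecules of the two sides at ωB97M-V/def2-TZVP//B3LYP-D3(BJ)/def2-SVP in the gas phase. Beside it stands a reaction energy for the 4-bromophenyl member of -27.9 kcal/mol in electronic energy between the separate, relaxed molecules of the two sides at ωB97M-V/def2-TZVP//B3LYP-D3(BJ)/def2-SVP in the gas phase. Then comes a reaction energy for the pentafluorophenyl member of -26.6 kcal/mol in electronic energy between the separate, relaxed molecules of the two sides at ωB97M-V/def2-TZVP//B3LYP-D3(BJ)/def2-SVP in the gas phase.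

Does the reaction energy go along with the barrier here?

Among the five members, in three of the four pairs that differ in both, the lower barrier in electronic energy above the separated molecules at ωB97M-V/def2-TZVP//B3LYP-D3(BJ)/def2-SVP in the gas phase goes with the higher reaction energy between the separate, relaxed molecules of the two sides, in the other one with the lower; in two further pairs the barrier differs though the reaction energy does not.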